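`COC(=O)[C:8]#[N+:5][N-:2]C.C[C:7](c1cccs1)=[O:6]`

Two bonds have to form, C8-O6 and N2-C7, and the multiple bonds C8-N5 and O6-C7 each have to give up one of their bonds: `COC(=O)[C:8]#[N+:5][N-:2]C.C[C:7](c1cccs1)=[O:6]>>COC(=O)[C:8]1=[N:5][N:2](C)[C@:7](C)(c2cccs2)[O:6]1`. The step drawn here, read from left to right, is a 1,3-dipolar cycloaddition of a nitrile imine to a carbonyl group. One molecule is built on the three-atom chain C8, N5, N2. C8, at one end, carries the methyl ester group, joined through the ester's carbonyl carbon. N5, in the middle, is drawn with a formal plus charge, triply bonded to C8 and singly bonded to N2. N2, at the other end, is drawn with a formal minus charge and carries a methyl group. The other molecule is a ketone. Its carbonyl carbon C7 carries a methyl group and a thiophene ring, attached through the ring carbon next to sulfur, and its oxygen O6 is bonded to C7 alone. The two ends of the chain meet the two ends of the carbonyl group: the oxygen O6 goes to the ester-bearing carbon C8, and the methylated nitrogen N2 goes to the carbonyl carbon C7. The product ring runs C8, N5, N2, C7, O6 and back to C8. The product is drawn with no formal charge. C7 now bears four different groups, namely O6, N2, the methyl group and the thiophene ring, and it is drawn as a stereocentre with a defined configuration. Each barrier stands above the separated molecules; the level is B3LYP-D3(BJ)/def2-SVP throughout, and the kind of energy is electronic; the geometries are those optimised in the gas phase, and a solvent model enters by single-point energies on them. In the gas phase this step's barrier is 4.1 kcal/mol; in a conductor-like polarizable continuum model of acetonitrile it is 7.2 kcal/mol, and the shift is +3.1 kcal/mol. Among the steps counted for the class, 60 in all, the same change of medium shifts the barrier by +2.9 kcal/mol in the median, and by +1.7 kcal/mol to +4.0 kcal/mol in eight of ten; this step is not one of the counted; it lies within that span. Where a further step of this class comes in, the estimate of the barrier in the conductor-like model of acetonitrile is the value in the gas phase plus 2.9 kcal/mol; the margin on that is 1.2 kcal/mol (so far does the span reach from its median); what the margin covers is the shift's spread among the counted steps, not a model's error. Worked through for this step, 4.1 kcal/mol plus 2.9 kcal/mol equals 7.0 kcal/mol; the calculation in the conductor-like model of acetonitrile gives 7.2 kcal/mol, and that leaves 0.2 kcal/mol, inside the margin; the barrier in the gas phase, left as it is, lies 3.1 kcal/mol from the value computed in the conductor-like model of acetonitrile.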